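A: Start with the drawn structures. The hydroxy member runs as `C=[CH:6][CH:7](O)[CH:5](O)[OH:1]>>O/[CH:5]=[CH:7]\O.C=[CH:6][OH:1]`, and the hydrogen member runs as `C=[CH:6][CH:7](O)[CH2:5][OH:1]>>O[CH:7]=[CH2:5].C=[CH:6][OH:1]`.

B: Which groups sit on the reacting atoms?

A: C7 bears a hydroxy group and the vinyl group that ends in C6, the same in both members. C5 bears O1 in both. Its remaining group is the variable one: another hydroxy group in `C=CC(O)C(O)O`, a hydrogen in `C=CC(O)CO`.

B: And which bonds change?

A: C5-O1 breaks, C7-C6 breaks, C6-O1 forms, and C5-C7 rises to a double bond. The reacting atoms form a ring of four atoms at the transition state. The varied group therefore stands on an atom that loses a bond.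

B: What would one expect from the structures alone?

A: The forecaster reasoned that this fragmentation would pass through a strongly polarized geometry. C5-O1 should be largely heterolyzed there, with C5 left electron-poor. A hydroxy group on C5 should ease that through its lone pair, and a hydrogen could offer nothing of the kind. The forecaster also reasoned that two oxygens on C5 would weaken C5-O1 in the reactant already. It concluded that the hydroxy member would have the lower barrier by a clear margin. It also guessed a figure for that gap. What follows is electronic energy at ωB97M-V/def2-TZVP on geometries from B3LYP-D3(BJ)/def2-SVP in the gas phase wherever nothing else is named, with each barrier counted from the minimum at the reactant end of the path. On the direction of the effect, the blind forecast that the hydroxy member would have the lower barrier holds: the barrier in electronic energy above the minimum at the reactant end of the path at ωB97M-V/def2-TZVP//B3LYP-D3(BJ)/def2-SVP in the gas phase for the hydrogen member, 84.8 kcal/mol, is higher than that for the hydroxy member, 80.7 kcal/mol. The blind forecast of 6.0 kcal/mol for the gap by which the hydroxy member would lie below the other, both barriers taken in electronic energy above the minimum at the reactant end of the path at ωB97M-V/def2-TZVP//B3LYP-D3(BJ)/def2-SVP in the gas phase, came out 1.9 kcal/mol too large, which counts as a hit.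

B: And the effect of the change, stated plainly?

A: The barrier in electronic energy above the minimum at the reactant end of the path at ωB97M-V/def2-TZVP//B3LYP-D3(BJ)/def2-SVP in the gas phase of the hydroxy member lies 4.1 kcal/mol below that of the hydrogen member.

B: Now the transition states. Begin at the varied atom: what about C5-O1?

A: By bond order is meant the Wiberg bond order in the IAO basis, by charge the IAO charge, at B3LYP-D3(BJ)/def2-SVP. In the optimised structures, C5-O1 at the transition state of the hydrogen member, 1.93 Å, is shorter than that bond at the transition state of the hydroxy member, 1.99 Å.

B: And the bond that forms from O1 to C6?

A: C6-O1 at the transition state of the hydrogen member, 1.53 Å, is shorter than that bond at the transition state of the hydroxy member, 1.57 Å.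

B: The remaining breaking bond, C7-C6?

A: C7-C6 at the transition state of the hydrogen member, 1.69 Å, is longer than that bond at the transition state of the hydroxy member, 1.63 Å.

B: Within each member, how do these bonds stand against each other?

A: At the transition state of the hydroxy member, C7-C6 is less advanced than C6-O1, and at the transition state of the hydroxy member, C5-O1 is further along than C7-C6. At the transition state of the hydrogen member, C7-C6 is less advanced than C6-O1, and at the transition state of the hydrogen member, C5-O1 is further along than C7-C6.

B: Where on the path does the saddle point stand?

A: The transition state is central in both members.

B: Where does the step end?

A: The reaction energy in electronic energy between the minima at the two ends of the path at ωB97M-V/def2-TZVP//B3LYP-D3(BJ)/def2-SVP in the gas phase for the hydroxy member, 16.4 kcal/mol, is higher than that for the hydrogen member, 12.8 kcal/mol.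

B: What of the charge at C5, the atom with the varied group?

A: The charge on C5 at the transition state of the hydrogen member, -0.10 e, is more negative than that at the transition state of the hydroxy member, 0.23 e. The two members are about the same in the charge on C6 and the charge on C7, all at the transition state.

B: And O1, the atom that moves from C5 to C6?

A: The charge on O1 at the transition state of the hydrogen member, -0.45 e, is more positive than that at the transition state of the hydroxy member, -0.53 e.

B: Does the charge on O1 at the transition state go with the barrier in this pair?

A: In this pair the lower barrier in electronic energy above the minimum at the reactant end of the path at ωB97M-V/def2-TZVP//B3LYP-D3(BJ)/def2-SVP in the gas phase goes with the more negative charge on O1 at the transition state.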